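`C[C:9](=[O:1])/[CH:5]=[C:8](/C1CCC1)[CH3:4]`

Read the groups off first. C9 is a carbonyl carbon: it carries O1 and a methyl group, and it is bonded to C5. C5 bears one hydrogen and is doubly bonded to C8. C8 carries a cyclobutyl group and the methyl carbon C4, and H4 is one of the hydrogens on C4. So the atoms from C4 to O1 run in one chain: C4, C8, C5, C9, O1.

The reaction as drawn: `C[C:9](=[O:1])/[CH:5]=[C:8](/C1CCC1)[CH3:4]>>C/[C:9]([OH:1])=[CH:5]/[C:8](C1CCC1)=[CH2:4]`

As drawn, from left to right, this step is a [1,5] sigmatropic shift of hydrogen from a methyl group, cis to the carbonyl group, to the oxygen of an enone or enal, giving a dienol.

Now the two sides against each other: H4-O1 forms and H4-C4 breaks. In the drawing, C4-C8 rises to a double bond, C5-C9 rises to a double bond, C8-C5 drops to a single bond and C9-O1 drops to a single bond. The methyl group on C9 and the cyclobutyl group on C8 appear unchanged on both sides.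

From the structures alone, one would expect the hydrogen to stay bound all the way and never rest on an intermediate. The forecaster reasoned that the path should therefore run in one stage through a single transition state. It expected the two bonds to change together, with H4 shared between C4 and O1 in partial bonds of comparable extent. The forecaster thought that the dienol would repay the loss of the carbonyl only in part, so the step should be uphill. The forecaster concluded that the transition state would be late, with the new bond to O1 advanced. The forecaster guessed a figure for the barrier too.

Now the path itself. Ground rules: unless something else is named, barriers are counted from the minimum at the reactant end of the path and given in electronic energy, in the gas phase, at B3LYP-D3(BJ)/def2-SVP. Charges are IAO charges and bond orders are Wiberg bond orders in the IAO basis.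

Keep an eye on H4, C4 and O1: at 26% of the stretch of the path in which the bonds change, the electronic energy at B3LYP-D3(BJ)/def2-SVP in the gas phase is 18.6 kcal/mol above the minimum at the reactant end of the path, with H4-O1 at 1.54 Å (bond order 0.14), H4-C4 at 1.15 Å (0.75).

Where does the transition state lie? The transition state is reached at 44% of the stretch of the path in which the bonds change. The blind forecast that the transition state would be late does not hold: at the transition state the two forming and breaking bonds stand, on average, at 54% of their change in bond order; under 40% counts as early and over 60% as late, so it is central; the per cent of the stretch measures something else, the place on the way.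

How high is the barrier for moving H4 from C4 to O1? Computed, the step has a 30.7 kcal/mol barrier at ωB97M-V/def2-TZVP//B3LYP-D3(BJ)/def2-SVP in the gas phase, in electronic energy, above the minimum at the reactant end of the path. Next to it stands a 27.9 kcal/mol barrier at B3LYP-D3(BJ)/def2-SVP in the gas phase, in electronic energy, above the minimum at the reactant end of the path. The blind forecast of 34.0 kcal/mol for the barrier in electronic energy above the minimum at the reactant end of the path at B3LYP-D3(BJ)/def2-SVP in the gas phase was 6.1 kcal/mol too high.

Do H4-C4 and H4-O1 change together or one after the other? The blind forecast that the two bonds would change together along the path is left without a verdict here. H4-C4 and H4-O1 are about equally far along at the transition state. H4-O1 has made half of its change by 43% of the stretch of the path in which the bonds change, and H4-C4 has made half of its change by 41% of that stretch. On the shape of the whole path, the blind forecast that the path would run in one stage holds: along the path the bonds change in one stage.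

Then H4, C4 and O1 once more: at 49% of the stretch of the path in which the bonds change, the electronic energy at B3LYP-D3(BJ)/def2-SVP in the gas phase is 26.7 kcal/mol above the minimum at the reactant end of the path, with H4-O1 at 1.14 Å (bond order 0.54), H4-C4 at 1.50 Å (0.31).

At 49% of that stretch the path is not yet at its end: the energy there lies 15.2 kcal/mol above the minimum at the product end of the path. The calculation gives a reaction energy of 11.5 kcal/mol at B3LYP-D3(BJ)/def2-SVP in the gas phase, in electronic energy, between the minima at the two ends of the path.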